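We begin with the bonds that have to be made and broken, named by their atom labels, and for that you need the reaction in front of you: `Fc1c(F)c(F)c([C:6]#[N+:9][S-:1])c(F)c1F.CC(C)(C)[C:8]#[CH:3]>>CC(C)(C)[c:8]1[s:1][n:9][c:6](-c2c(F)c(F)c(F)c(F)c2F)[cH:3]1`. Which bonds are new on the right? Two bonds form, C6-C3 and S1-C8. And which ones break? None of the drawn bonds is lost outright: C6-N9 and C3-C8 stay between the same atoms, drawn as triple bonds on the left and as bonds of a ring on the right. Now list the atoms that take part: S1, N9 and C6 come from one molecule, C3 and C8 from the other. As drawn, from left to right, this step is a 1,3-dipolar cycloaddition of a nitrile sulfide to an alkyne.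

Let us go through the partners one at a time. The nitrile sulfide is `Fc1c(F)c(F)c([C:6]#[N+:9][S-:1])c(F)c1F`. Its chain runs C6, N9, S1, with the formal positive charge on N9 and the formal negative charge on S1 at the end. What sits on C6? A pentafluorophenyl group: a six-membered ring of carbon atoms, joined to C6 through one ring carbon, with fluorine on each of the other five, the two neighbours of the joined carbon included. Nothing further stands on N9 or S1.

The alkyne is `[CH:3]#[C:8]C(C)(C)C`. C3 is its terminal carbon and carries one hydrogen. C8 carries a tert-butyl group, a quaternary carbon with three methyl groups on it.

Which end goes where? C6 joins C3, the carbon with the hydrogen, and S1 joins C8, the carbon with the tert-butyl group. You can check that on the product, `CC(C)(C)[c:8]1[cH:3][c:6](-c2c(F)c(F)c(F)c(F)c2F)[n:9][s:1]1`, an isothiazole. This molecule has a five-membered ring of one sulfur, one nitrogen and three carbons. Walk round it: C8 is bound to S1, S1 to N9, N9 to C6, C6 to C3, and C3 to C8. What does the new ring carry? The tert-butyl group stands on C8, right beside S1; the pentafluorophenyl group stands on C6, right beside N9; and C3, between C6 and C8, keeps its hydrogen. Every atom of the two partners ends up in this one product.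

Counted from the complex of the two partners, the energies are electronic, at B3LYP-D3(BJ)/def2-SVP in the gas phase; how far a bond has come is measured by the share made of its change in Wiberg bond order from end to end of the path. 14.6 kcal/mol up to the saddle point, -73.2 kcal/mol from end to end of the path. At the saddle point C6-C3 measures 2.27 Å (bond order 0.24) and S1-C8 measures 2.93 Å (bond order 0.18). 17%: so far, on the mean, the two forming bonds have come at the saddle point; over 205 steps of the class, computed alike, the median is 18%, and the middle eight tenths run from 16% to 20%: this step lies at the lower edge of that span, within a point of its end. Of these steps the half with a reaction energy of -75.4 kcal/mol or under has its saddle points at a median of 17%, the other half at 19%: in this class the bonds have come less far at the saddle points of the more downhill steps; this step is of the less downhill half. Beside two other classes computed alike, from the most downhill on, each with its median reaction energy and the median of how far the bonds have come at its saddle points: this step's class, 205 steps: -75.4 kcal/mol, 18%; a 6 pi electrocyclic ring closure, 174 steps: -22.7 kcal/mol, 40%; a retro-Diels-Alder loss of an alkyne from a 7-oxanorbornadiene to a furan, 90 steps: +11.2 kcal/mol, 60%. In this step's class the bonds have come within 2 points of the class's median in eight of ten or more of the steps: so much to allow for on a next step of the class; less far the more downhill that next step is. On the same geometries the more reliable ωB97M-V/def2-TZVP gives this step a reaction energy of -83.1 kcal/mol. At ωB97M-V/def2-TZVP the median reaction energy for this step's class would be about -83 kcal/mol in place of -75.4 kcal/mol.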